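Look at which groups sit on the reacting atoms in `O=[C:4]=[CH:1]F.C[C:9]1=[CH:5]C1>>C[C@:9]12C[C@H:5]1[C@H:1](F)[C:4]2=O`. The step drawn here, read from left to right, is a [2+2] cycloaddition of a ketene with an alkene to a cyclobutanone. In the ketene `O=[C:4]=[CH:1]F`, C1 carries a fluorine and a hydrogen, and C4 is the central carbon, double-bonded to C1 and to the oxygen. The alkene partner `C[C:9]1=[CH:5]C1` is a three-membered ring: C9 carries the methyl group, C5 carries a hydrogen, the ring double bond C9-C5 joins them, and the remaining ring atom is a methylene carbon bonded to both. The new bonds are C1-C5 and C4-C9. C1-C4 drops to a single bond, and C9-C5 drops to a single bond. In the product `C[C@:9]12C[C@H:5]1[C@H:1](F)[C:4]2=O`, a new four-membered ring shares C9-C5 with the three-membered ring; in it C4 bears the ketone oxygen, C1 the fluorine and C9 the methyl group. Electronic energies in the gas phase, barriers from the separated molecules; both levels on geometries from B3LYP-D3(BJ)/def2-SVP. 2.9 kcal/mol at B3LYP-D3(BJ)/def2-SVP, 6.8 kcal/mol at B3LYP-D3(BJ)/def2-TZVP: this step's barrier moves by +3.9 kcal/mol between the two. The class's own record, 76 steps computed alike: a median move of +2.8 kcal/mol, eight of ten from +2.0 kcal/mol to +4.0 kcal/mol: this step lies inside that span. For a next step of this class computed alike, add the class's median to its barrier at B3LYP-D3(BJ)/def2-SVP and allow 1.2 kcal/mol either way for the barrier at B3LYP-D3(BJ)/def2-TZVP: the sum lay that near in eight of ten or more of the steps counted. This step's own barriers, 2.9 kcal/mol at B3LYP-D3(BJ)/def2-SVP and 6.8 kcal/mol at B3LYP-D3(BJ)/def2-TZVP, differ by 3.9 kcal/mol; the sum with the median, 5.7 kcal/mol, is 1.1 kcal/mol off, within the allowance. The 76 steps counted include this step.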